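Which way round does this nitrile sulfide add across the alkene, and how high is the barrier each way?

Let us start with what the drawings show. In `FC(F)[C:9]#[N+:5][S-:6]` a difluoromethyl group sits on C9, and C9 is joined through N5 to S6. That molecule has two ends that can take up new bonds, a carbon and a sulfur. In `COC[CH:4]=[C:8](C)C` the double bond runs between C4 and C8. C4 carries a methoxymethyl group and one hydrogen, while C8 carries two methyl groups.

Each end of the nitrile sulfide has to meet one end of the double bond, and that can happen in two ways. One way is `FC(F)[C:9]#[N+:5][S-:6].COC[CH:4]=[C:8](C)C>>COC[C@H:4]1[C:9](C(F)F)=[N:5][S:6][C:8]1(C)C`. Here C9-C4 forms and S6-C8 forms. We call this the methyl-bearing carbon at sulfur path. The other way is `FC(F)[C:9]#[N+:5][S-:6].COC[CH:4]=[C:8](C)C>>COC[C@H:4]1[S:6][N:5]=[C:9](C(F)F)[C:8]1(C)C`. There C9-C8 forms and S6-C4 forms. We call this the methyl-bearing carbon at carbon path. C4-C8 drops to a single bond and N5-C9 drops to a double bond on both paths. Each of the products, `COC[C@H]1C(C(F)F)=NSC1(C)C` and `COC[C@H]1SN=C(C(F)F)C1(C)C`, holds a five-membered ring.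

What would one expect from the drawings alone? The forecaster reasoned that the difluoromethyl group would pull electron density out of the nitrile sulfide and make C9 its electrophilic end. It reasoned that C9 should bond to C4 because the two methyl groups on C8 would push density onto C4. The forecaster argued that a new bond from C9 to C8 would bring C9 into close contact with those two methyl groups. It argued that sulfur would form a long, soft bond and could approach C8 more comfortably. The forecaster expected that the methyl-bearing carbon at sulfur path would have the lower barrier, and it guessed a figure for the gap.

Unless something else is named, an energy here is an electronic energy at ωB97M-V/def2-TZVP on geometries from B3LYP-D3(BJ)/def2-SVP in the gas phase, and a barrier is counted from the separated molecules. Take the two barriers side by side. The blind forecast that the methyl-bearing carbon at sulfur path would have the lower barrier holds: the barrier in electronic energy above the separated molecules at ωB97M-V/def2-TZVP//B3LYP-D3(BJ)/def2-SVP in the gas phase on the methyl-bearing carbon at sulfur path, 6.6 kcal/mol, is lower than that on the methyl-bearing carbon at carbon path, 7.9 kcal/mol. On the size of the gap, the blind forecast of 3.0 kcal/mol for the gap by which the methyl-bearing carbon at sulfur path would lie below the other, both barriers taken in electronic energy above the separated molecules at ωB97M-V/def2-TZVP//B3LYP-D3(BJ)/def2-SVP in the gas phase, came out 1.7 kcal/mol too large, which counts as a hit.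

Now we can follow each path to its saddle point. By bond order is meant the Wiberg bond order in the IAO basis, by charge the IAO charge, at B3LYP-D3(BJ)/def2-SVP. The transition state is early in both paths. Look at the two new bonds on each path. One saddle point shows C9-C4 at 2.23 Å and S6-C8 at 3.05 Å at the transition state of the methyl-bearing carbon at sulfur path, and the other shows C9-C8 at 2.35 Å and S6-C4 at 2.79 Å at the transition state of the methyl-bearing carbon at carbon path.

What does all this come to for the two paths? The methyl-bearing carbon at sulfur path is favoured over the methyl-bearing carbon at carbon path, of the paths computed. In numbers, the barrier in electronic energy above the separated molecules at ωB97M-V/def2-TZVP//B3LYP-D3(BJ)/def2-SVP in the gas phase of the methyl-bearing carbon at sulfur path lies 1.3 kcal/mol below that of the methyl-bearing carbon at carbon path. How do the barriers read with the energies from the geometry optimisation? The barrier in electronic energy above the separated molecules at B3LYP-D3(BJ)/def2-SVP in the gas phase on the methyl-bearing carbon at carbon path, 1.8 kcal/mol, is higher than that on the methyl-bearing carbon at sulfur path, -0.1 kcal/mol. And the products? The reaction energy in electronic energy between the separate, relaxed molecules of the two sides at ωB97M-V/def2-TZVP//B3LYP-D3(BJ)/def2-SVP in the gas phase on the methyl-bearing carbon at carbon path, -61.5 kcal/mol, and that on the methyl-bearing carbon at sulfur path, -62.5 kcal/mol, are about the same.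

That leaves the transition states themselves, and the charges on the two ends of the nitrile sulfide. At the carbon end, the charge on C9 at the transition state of the methyl-bearing carbon at carbon path, 0.02 e, is more negative than that at the transition state of the methyl-bearing carbon at sulfur path, 0.05 e. At the sulfur end, the charge on S6 at the transition state of the methyl-bearing carbon at sulfur path, -0.01 e, is more negative than that at the transition state of the methyl-bearing carbon at carbon path, 0.08 e. Does the charge on S6 at the transition state go along with the barrier in this pair?

In this pair the lower barrier in electronic energy above the separated molecules at ωB97M-V/def2-TZVP//B3LYP-D3(BJ)/def2-SVP in the gas phase goes with the more negative charge on S6 at the transition state.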